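Notes to self on the nitrile oxide plus cyclopropene step. What the forecaster could see: the two drawn reactants, the drawn product, the bonds that change, and the level and medium asked for. What it could not see: any energy, any length, any bond order from the calculation.

The structures. The reactants are `COc1ccc(C#[N+][O-])cc1` and `C1=CC1`, the product is `COc1ccc(C2=NO[C@H]3C[C@@H]23)cc1`, and with labels the whole step reads `COc1ccc([C:5]#[N+:4][O-:6])cc1.C1[CH:1]=[CH:3]1>>COc1ccc([C:5]2=[N:4][O:6][C@H:3]3C[C@@H:1]23)cc1`. To fix the names, partner A is `COc1ccc([C:5]#[N+:4][O-:6])cc1`, which bears N4, C5 and O6, and partner B is `[CH:3]1=[CH:1]C1`, which bears C1 and C3. C5 carries the methoxyphenyl ring and is drawn with a triple bond to N4, which bears a formal positive charge; O6 sits on N4 with a formal negative charge. C1 and C3 are the two alkene carbons of a three-membered ring, bridged by one methylene carbon. In the product a new ring of five atoms is fused to that three-membered ring along C1-C3. C5-C1 forms and O6-C3 forms. C5-N4 drops to a double bond. C1-C3 drops to a single bond.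

Now the forecast, retold briefly. The forecaster reasoned that the small-ring alkene governs the case. It thought that the alkene carbons are already bent by the ring, so that this molecule would need only a small deformation on the way to the saddle point. It also expected the opening of the double bond in the small ring to push the addition strongly toward product. The methoxyphenyl group was thought to be a mild modulation of the dipole, one that should matter only weakly next to the alkene. From this the forecaster concluded that the barrier should be low, below what an ordinary alkene would need. For the geometry, the forecaster argued that a reactive partner and a strongly product-favouring step should give an early transition state, so that both new contacts would still be long there. It expected the carbon-carbon contact to be the shorter of the two, and the forecaster reasoned that the dipole carbon is the more reactive terminus and that the carbon-carbon bond is the stronger one being made.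

On to the computed saddle point, geometry before energy. The reacting atoms C1, C3, N4, C5 and O6 form a ring of five atoms there, and the path has a single stage. The optimised saddle point has C5-C1 at 2.27 Å at the transition state. The forecast of 2.30 Å for C5-C1 came out 0.03 Å too long, which counts as a hit. For reference, the finished bond is C5-C1 at 1.49 Å at the product end of the path. The other new contact is O6-C3 at 2.41 Å at the transition state. For that distance, the forecast of 2.45 Å for O6-C3 came out 0.04 Å too long, which counts as a hit. At the end of the path I find O6-C3 at 1.41 Å at the product end of the path.

How far along are the bonds? A convention for these notes: the charges are IAO charges and the bond orders are of Wiberg's kind, in the IAO basis, at B3LYP-D3(BJ)/def2-SVP. For the carbon-carbon contact, C5-C1 stands at 23% of its change in bond order at the transition state, and for the carbon-oxygen contact, O6-C3 stands at 18% of its change in bond order. Averaged, the two forming bonds have made 21% of their change in bond order on average. The bonds that give up order stand at C5-N4 with a bond order of 2.10, C1-C3 with a bond order of 1.69 and N4-O6 with a bond order of 1.42. On the position of the saddle point, the blind forecast that the transition state would be early holds: the transition state is early.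

Energies next, with the convention stated once: the level is ωB97M-V/def2-TZVP//B3LYP-D3(BJ)/def2-SVP in the gas phase and the energies are given in electronic energy, unless something else is named; a barrier is counted from the separated molecules. The distortion and interaction split is worth keeping in the notes: the 13.4 kcal/mol of electronic energy to distort partner A, the 3.8 kcal/mol of electronic energy to distort partner B and the electronic interaction energy of -11.6 kcal/mol between them add up to the barrier of 5.6 kcal/mol in electronic energy above the separated molecules at B3LYP-D3(BJ)/def2-SVP in the gas phase. Between the two molecules, the electronic distortion energy of partner A at B3LYP-D3(BJ)/def2-SVP in the gas phase, 13.4 kcal/mol, is larger than that of partner B, 3.8 kcal/mol. The whole step comes with a reaction energy in electronic energy between the separate, relaxed molecules of the two sides at ωB97M-V/def2-TZVP//B3LYP-D3(BJ)/def2-SVP in the gas phase that comes to -75.2 kcal/mol. Finally the height of the saddle point itself, where the computation yields a barrier of 9.6 kcal/mol in electronic energy above the separated molecules at ωB97M-V/def2-TZVP//B3LYP-D3(BJ)/def2-SVP in the gas phase. The blind forecast of 7.0 kcal/mol for the barrier in electronic energy above the separated molecules at ωB97M-V/def2-TZVP//B3LYP-D3(BJ)/def2-SVP in the gas phase came out 2.6 kcal/mol too low.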